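A: Start from `C[C:1](=O)[C:4](C)(C)O[C:5](N)=[O:3]`. C4 carries two methyl groups, the acetyl carbon C1 and the oxygen of a carbamate. C5 is the carbamate carbon: it holds an amino group, that bridging oxygen and the carbonyl oxygen O3.

B: And the product?

A: `C[C:1](=O)[O:3][C:5]1(N)O[C:4]1(C)C`. The acetyl group has left C4 and sits on O3, and C4 is joined to C5. C4, C5 and the bridging oxygen make a three-membered ring as drawn.

B: Then name the bonds.

A: C4-C1 breaks. C1-O3 forms, and C4-C5 forms. C5-O3 drops to a single bond.

B: What do the reacting atoms look like at the top of the path?

A: At the saddle point C1, C4, C5 and O3 form a ring of four atoms. The saddle point and the minima on both sides were optimised at B3LYP-D3(BJ)/def2-SVP; the other levels are single points on those geometries.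

B: How high is the barrier, and how does the number differ when the level is changed? Give me the convention before any energy.

A: Here it is: unless something else is named, an energy here is an electronic energy at B3LYP-D3(BJ)/def2-SVP in the gas phase, and a barrier is counted from the minimum at the reactant end of the path.

B: Shifts before values, please. What does leaving out the D3(BJ) term do?

A: By the calculation, in electronic energy in the gas phase, the change from B3LYP-D3(BJ)/def2-SVP to B3LYP/def2-SVP//B3LYP-D3(BJ)/def2-SVP moves the barrier, counted from the minimum at the reactant end of the path, by 0.1 kcal/mol, which counts as about the same.

B: And the remaining level?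

A: There, in electronic energy in the gas phase, the change from B3LYP-D3(BJ)/def2-SVP to M06-2X/def2-TZVP//B3LYP-D3(BJ)/def2-SVP moves the barrier, counted from the minimum at the reactant end of the path, by 0.1 kcal/mol, which counts as about the same.

B: Now the barriers themselves, in the same order of levels.

A: For the acetyl shift, on the geometries optimised at B3LYP-D3(BJ)/def2-SVP, the saddle point's and those of the minima on both sides, the barrier in electronic energy above the minimum at the reactant end of the path in the gas phase comes to 80.4 kcal/mol at B3LYP-D3(BJ)/def2-SVP, 80.6 kcal/mol at B3LYP/def2-SVP and 80.5 kcal/mol at M06-2X/def2-TZVP.

B: Where does the product end of the path lie?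

A: At the geometry's own level the step comes with a reaction energy of 29.0 kcal/mol in electronic energy between the minima at the two ends of the path at B3LYP-D3(BJ)/def2-SVP in the gas phase.

B: The next level?

A: The single points yield a reaction energy of 27.4 kcal/mol in electronic energy between the minima at the two ends of the path at B3LYP/def2-SVP//B3LYP-D3(BJ)/def2-SVP in the gas phase.

B: And the third?

A: The computed value is a reaction energy of 25.1 kcal/mol in electronic energy between the minima at the two ends of the path at M06-2X/def2-TZVP//B3LYP-D3(BJ)/def2-SVP in the gas phase.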